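Question: which bonds change in the step `FC(F)(F)/[C:4](=[CH:2]/[CH:6]=[CH2:5])[CH:8]=[CH2:1]>>FC(F)(F)[C:4]1=[CH:8][CH2:1][CH2:5][CH:6]=[CH:2]1`, and what margin does its barrier call for on a further reaction of its class?

A trifluoromethyl group sits on C4, an inner carbon of the chain, and it is the one substituent that the open chain carries. Next to C4 stand C2 and C8, each with one hydrogen, and C6, beyond C2, also bears one hydrogen. The two ends of the chain, C1 and C5, are methylene ends with two hydrogens each. The reactant is a conjugated triene of six carbons in the sequence C1, C8, C4, C2, C6, C5, with the double bonds C8-C1, C2-C4 and C5-C6 and the single bonds C4-C8 and C6-C2 between them. At the double bond C2-C4 the drawn configuration places C6 and C8 cis to each other, and the trifluoromethyl group trans to C6.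

The step drawn here, read from left to right, is a 6 pi electrocyclic ring closure.

The two methylene ends are joined in this step: C5-C1 forms, it is the one bond that forms, and none breaks. C5-C6 drops to a single bond, C2-C4 drops to a single bond, and C8-C1 drops to a single bond. C6-C2 rises to a double bond, and C4-C8 rises to a double bond. All six chain carbons take part in these changes, and C4 is the one among them with a substituent other than hydrogen. The trifluoromethyl group stays on C4, and no hydrogen moves. The product `FC(F)(F)[C:4]1=[CH:8][CH2:1][CH2:5][CH:6]=[CH:2]1` is a cyclohexadiene: a six-membered carbon ring closed at C5-C1, with two ring methylene groups, C1 and C5, and with C4 bearing the trifluoromethyl group on the ring double bond to C8.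

B3LYP-D3(BJ)/def2-SVP for energies, geometries and harmonic frequencies alike, an ideal gas at 298.15 K and 1 atm; in this class one molecule passes through the saddle point, and barriers count from the reactant at its lowest located minimum. The Gibbs free energy of activation is the electronic barrier plus the changes in zero-point energy and thermal enthalpy, plus the entropy term, which is minus the temperature times the change in entropy. In electronic energy 26.8 kcal/mol, in free energy 26.7 kcal/mol: this reaction's correction comes to -0.1 kcal/mol. 173 reactions of the class are counted: their median correction is +0.8 kcal/mol, and four of five run from 0.0 kcal/mol to +1.3 kcal/mol; here it lies under that range. A margin of 0.8 kcal/mol around the electronic barrier plus 0.8 kcal/mol took in at least four in five of these reactions: keep it for a further reaction. This reaction's own sum, 27.6 kcal/mol, misses the computed 26.7 kcal/mol by 0.9 kcal/mol: outside the margin.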